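Picture what the forecaster had in front of it. It could see the two reactants, `C=[C:6](C)[CH:3]=O` and `C[NH:1]C`, and the two products, `C=[C:6](C)[N:1](C)C` and `O=[CH2:3]`. It was told which bonds change. It saw no energy, no length and no geometry of the saddle point.

Read the structures yourself before we go on. In the aldehyde, C6 carries a methyl group, a terminal methylene group and the aldehyde carbon C3. In the amine, N1 carries two methyl groups and H1. Which bonds change? N1-C6 forms and H1-C3 forms. N1-H1 breaks and C6-C3 breaks. The reacting atoms N1, H1, C3 and C6 make a ring of four atoms at the transition state.

How did the forecaster get from there to a barrier? The forecaster reasoned that a small ring of this kind would give poor orbital overlap. It reasoned that two strong bonds would have to be given up before the two new ones could pay anything back. The forecaster thought that the methyl group on C6 would help little. It expected an extra cost from the lost conjugation between the vinyl group and the carbonyl group as C6-C3 stretched. The forecaster judged that the aldehyde carbon would take up the hydrogen fairly well, but it thought that this could not offset the cost of the ring. All this was expected to make the barrier high.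

And the look of the transition state? The forecaster assumed that the bonds traded on each side would be about equal in worth. It inferred that the transition state should be central. The forecaster pictured C6-C3 stretched beyond a normal single bond. It expected H1 to sit between N1 and C3, somewhat closer to the carbon.

The energies are electronic energies at B3LYP-D3/TZVP in the gas phase, each side as the set optimised it, each molecule on its own: the energies and the saddle point come from the RGD1 data set, which assigned the saddle point to this reaction with a trained classifier and reports no path followed from it at a DFT level. Ours are the bond orders (Wiberg, IAO basis) and the IAO charges, at B3LYP-D3(BJ)/def2-SVP on the set's geometries.

Begin with the geometry. For the carbon-carbon bond that breaks, the optimised saddle point has a C6-C3 distance of 2.37 Å at the transition state. On that length, the forecast of 2.10 Å for C6-C3 was 0.27 Å too short. Where is the hydrogen? The same structure shows an H1-C3 distance of 2.04 Å, and beside it an N1-H1 distance of 1.05 Å. The guess that H1 would sit closer to the carbon does not hold. For the hydrogen's contact with C3: the forecast of 1.40 Å for H1-C3 was 0.64 Å too short. The remaining side of the ring, to nitrogen, comes out with an N1-C6 distance of 1.53 Å.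

How far has each bond come? The bond orders answer this. Take the two heavy-atom bonds as a pair: C6-C3 has made 80% of its change in bond order, and N1-C6 has made 77% of its change in bond order. Now the two bonds to H1: N1-H1 has made 20% of its change in bond order, and H1-C3 has made 12% of its change in bond order. You can set the pairs against each other: at the transition state, N1-H1 is less advanced than C6-C3, and at the transition state, N1-C6 is further along than H1-C3. One figure condenses the spread, namely a synchronicity of 0.56 at the transition state. What about the mean? The four forming and breaking bonds have made 47% of their change in bond order on average at the transition state. As to where the saddle point stands between the two sides, the blind forecast that the transition state would be central holds: the saddle point is central.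

Now the energies. Across the whole step the calculation gives a reaction energy that comes to 10.8 kcal/mol. At this level, the step is more uphill than the roughly equal trade of bonds that the forecaster assumed. For the back reaction you find a reverse barrier above the separate products that comes to 65.7 kcal/mol. How high is the forward climb? The saddle point corresponds to a barrier of 76.6 kcal/mol above the separate reactants. The blind forecast of 65.0 kcal/mol for the barrier was 11.6 kcal/mol too low.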